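In `Fc1ccc([N:6]=[N+:9]=[N-:3])cc1` the fluorinated benzene ring is attached to N6, N3 stands at the open end of the chain of three nitrogens, and N9 lies between them. In `N#C[C:4]#[C:7]C#N` each of the carbons C4 and C7 carries a cyano group. N6-C4 and N3-C7 are the two bonds that form, and the product keeps the fluorinated benzene ring on N6 and a cyano group on each of C4 and C7: `Fc1ccc([N:6]=[N+:9]=[N-:3])cc1.N#C[C:4]#[C:7]C#N>>N#C[c:4]1[n:6](-c2ccc(F)cc2)[n:9][n:3][c:7]1C#N`. The step drawn here, read from left to right, is a 1,3-dipolar cycloaddition of an azide to an alkyne.

The saddle point and the minima on both sides were optimised at B3LYP-D3(BJ)/def2-SVP in the gas phase, and every other level named below is a single point on those geometries. How high is the barrier at the geometry's own level, and what separates the two sides of the step? Unless something else is named, an energy here is an electronic energy at B3LYP-D3(BJ)/def2-SVP in the gas phase and a barrier is counted from the separated molecules. The step carries a 12.3 kcal/mol barrier above the separated molecules, in electronic energy at B3LYP-D3(BJ)/def2-SVP in the gas phase. Between its two ends stands a reaction energy of -65.4 kcal/mol between the separate, relaxed molecules of the two sides, in electronic energy at B3LYP-D3(BJ)/def2-SVP in the gas phase.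

What part does the dispersion term play in that barrier? At B3LYP-D3(BJ)/def2-SVP, in electronic energy, the D3(BJ) dispersion term lowers the barrier, counted from the separated molecules, by 7.1 kcal/mol. What does the same basis set give with the term left out? The single point at B3LYP/def2-SVP comes to a 19.4 kcal/mol barrier above the separated molecules, in electronic energy at B3LYP/def2-SVP//B3LYP-D3(BJ)/def2-SVP in the gas phase. Beside that barrier stands a reaction energy of -58.3 kcal/mol between the separate, relaxed molecules of the two sides, in electronic energy at B3LYP/def2-SVP//B3LYP-D3(BJ)/def2-SVP in the gas phase.

Which numbers appear when the basis set stays and the functional changes? The single point at ωB97X-D/def2-SVP gives a 15.6 kcal/mol barrier above the separated molecules, in electronic energy at ωB97X-D/def2-SVP//B3LYP-D3(BJ)/def2-SVP in the gas phase. For the whole step it gives a reaction energy of -74.3 kcal/mol between the separate, relaxed molecules of the two sides, in electronic energy at ωB97X-D/def2-SVP//B3LYP-D3(BJ)/def2-SVP in the gas phase. Measured from the geometry's own level, the shift reads as follows in one clause: set against B3LYP-D3(BJ)/def2-SVP, ωB97X-D/def2-SVP//B3LYP-D3(BJ)/def2-SVP raises the barrier, counted from the separated molecules, by 3.3 kcal/mol; both barriers are in electronic energy in the gas phase.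

And when that functional stays and the basis set changes? The single point at ωB97X-D/6-311+G(d,p) gives a 16.7 kcal/mol barrier above the separated molecules, in electronic energy at ωB97X-D/6-311+G(d,p)//B3LYP-D3(BJ)/def2-SVP in the gas phase. For the whole step it gives a reaction energy of -70.2 kcal/mol between the separate, relaxed molecules of the two sides, in electronic energy at ωB97X-D/6-311+G(d,p)//B3LYP-D3(BJ)/def2-SVP in the gas phase. Set against B3LYP-D3(BJ)/def2-SVP, ωB97X-D/6-311+G(d,p)//B3LYP-D3(BJ)/def2-SVP raises the barrier, counted from the separated molecules, by 4.4 kcal/mol; both barriers are in electronic energy in the gas phase.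

One level remains, M06-2X/def2-TZVP, with a functional and a basis set of its own pairing. What does it give for this saddle point? The calculation arrives at an 18.7 kcal/mol barrier above the separated molecules, in electronic energy at M06-2X/def2-TZVP//B3LYP-D3(BJ)/def2-SVP in the gas phase. For the whole step there is a reaction energy of -66.6 kcal/mol between the separate, relaxed molecules of the two sides, in electronic energy at M06-2X/def2-TZVP//B3LYP-D3(BJ)/def2-SVP in the gas phase. Set against B3LYP-D3(BJ)/def2-SVP, M06-2X/def2-TZVP//B3LYP-D3(BJ)/def2-SVP raises the barrier, counted from the separated molecules, by 6.4 kcal/mol; both barriers are in electronic energy in the gas phase.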